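Question: how does the methoxy group of `COC(C)C(O)=C=N` come to stand on the neighbouring cumulated carbon, what does the saddle point look like, and what does the step cost?

Read the labelled reactant `C[O:3][CH:8](C)[C:7](O)=[C:5]=N` with its groups. O3 is the oxygen of a methoxy group and is bonded to C8. C8 is a saturated carbon that also bears a methyl group and one hydrogen. Its neighbour C7 bears a hydroxyl group and is drawn with a double bond to C5. C5 in turn is drawn with a double bond to a nitrogen that bears one hydrogen, so C5 is the middle atom of a cumulated unit. In the product `[H]/N=[C:5]([O:3]C)/[C:7](O)=[CH:8]\C` the methoxy oxygen is bonded to C5. Two bonds are exchanged between the two drawings: C8-O3 breaks, and C5-O3 forms. The carbon frame adjusts to this: C7-C8 rises to a double bond, and C5-C7 drops to a single bond. The four reacting atoms O3, C8, C7 and C5 form a ring of four at the transition state, and the product side is one molecule.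

What would one expect from the structures alone? The forecaster reasoned that C5 should accept the incoming oxygen readily as the electrophilic carbon of the cumulated unit, and that the nitrogen could take up the displaced electron density. It reasoned that the methyl group on C8 and the hydroxyl group on C7 should make C8 tolerant of positive charge, though it was probably mistaken about the hydroxyl group, which sits on the middle carbon of the allyl-type unit and cannot take up that charge by resonance. The forecaster pictured a polarised transition state, and it thought that the gas phase would support such charge separation poorly. The barrier was expected to stay high for that reason and for the tight four-membered ring. For the geometry, the forecaster expected C8-O3 to be stretched beyond a normal single bond and C5-O3 to be still somewhat long. The forecaster argued that the breaking bond should be the further advanced of the two, since it pictured that bond as largely gone while the forming one would remain short of its full order.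

Now the saddle point itself. On the two distances to oxygen, the calculation gives this comparison: C5-O3 at the transition state, 1.79 Å, is shorter than C8-O3, 1.91 Å. On the breaking bond: the blind forecast of 1.95 Å for C8-O3 at the transition state was 0.04 Å too long, which counts as a hit. On the forming bond: the forecast of 1.90 Å for C5-O3 was 0.11 Å too long, which counts as a hit.

How far has each bond come? A word on terms: by bond order is meant the Wiberg bond order in the IAO basis, by charge the IAO charge, at B3LYP-D3(BJ)/def2-SVP on the data set's geometries. The calculation gives a bond order of 0.48 for C8-O3 at the transition state and a bond order of 0.48 for C5-O3. As shares of the whole change: C8-O3 stands at 50% of its change in bond order, and C5-O3 stands at 44% of its change in bond order. On the two changing bonds: the blind forecast that C8-O3 would be further along than C5-O3 at the transition state has the numbers leaning in its favour: they put C8-O3 ahead, though not by enough on every measure for a firm call. The carbon frame shows a bond order of 1.21 for C7-C8 at the transition state and a bond order of 1.41 for C5-C7. How is the charge spread over the ring? The calculation puts a charge of -0.41 e on O3, beside a charge of 0.09 e on C8 and a charge of 0.24 e on C5. As to where the saddle point stands between the two sides: the two forming and breaking bonds have made 47% of their change in bond order on average, and the saddle point is central.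

Only now the energies, with their convention: what follows is electronic energy at B3LYP-D3/TZVP in the gas phase wherever nothing else is named, with each barrier counted from the reactant as the data set optimised it on its own. The energies are the RGD1 data set's own, at B3LYP-D3/TZVP; the set assigned the saddle point to this reaction with a trained classifier and reports no path followed from it at a DFT level; bond orders and charges are ours, at B3LYP-D3(BJ)/def2-SVP on the data set's geometries. The data set lists this step in the opposite direction: the side told here as the reactant is the one that it lists as the product, and the barrier told here is counted from the data set's own energies of the saddle point and of that side. For the shift of the methoxy group the calculation gives a 47.8 kcal/mol barrier in electronic energy at B3LYP-D3/TZVP in the gas phase (above the reactant as the data set optimised it on its own). On the height of the barrier: the blind forecast of 36.0 kcal/mol for the barrier in electronic energy at B3LYP-D3/TZVP in the gas phase (above the reactant as the data set optimised it on its own) was 11.8 kcal/mol too low. How do the two sides compare? The calculation gives a reaction energy in electronic energy at B3LYP-D3/TZVP in the gas phase (between the molecules of the two sides, each as the data set optimised it on its own) that comes to -23.0 kcal/mol. For the way back the calculation gives a 70.8 kcal/mol reverse barrier in electronic energy at B3LYP-D3/TZVP in the gas phase (above the product as the data set optimised it on its own).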